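`O=[C:6]1[CH2:7][CH:1]=[C:2](Cl)[C@H:9](c2ccccc2)[O:3]1>>O=[C:6]=[O:3].Cl/[C:2]([CH:1]=[CH2:7])=[CH:9]\c1ccccc1`

`N#CC[C:2]1=[CH:1][CH2:7][C:6](=O)[O:3][C@H:9]1c1ccccc1>>N#CC/[C:2]([CH:1]=[CH2:7])=[CH:9]\c1ccccc1.O=[C:6]=[O:3]`

Read from left to right, both reactions drawn here are of one class: each is a retro-hetero-Diels-Alder loss of carbon dioxide from a 3,6-dihydro-2-pyranone to a diene.

Both the chloro member and the cyanomethyl member start from one six-membered ring, made up of O3, C6, C7, C1, C2 and C9. C6 is the carbonyl carbon of a cyclic ester, and O3 is the ring oxygen of that ester. C7 is a methylene carbon between C6 and C1. C1 and C2 carry the one carbon-carbon double bond of the ring. C9 links C2 to O3 and bears one hydrogen and a phenyl ring.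

In both reactions two bonds break, C7-C6 and C9-O3, and the ring opens. No bond forms between atoms that were unbonded. The electrons shift around the ring instead: C7-C1 rises to a double bond, C2-C9 rises to a double bond, O3-C6 rises to a double bond, and C1-C2 drops to a single bond.

The one change between the two reactions sits on C2: a chlorine atom in the chloro member, and in the cyanomethyl member a methylene carrying a cyano group. C2 makes and breaks no bond to any partner, although both of its ring bonds change order. It stands directly next to C9, which loses its bond to O3.

Each reaction gives carbon dioxide, built from C6 and O3 and the carbonyl oxygen, and an open-chain diene that keeps the phenyl ring on C9 and the varied group on C2, with C7 as its methylene end.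

Gaps of 1.0 kcal/mol or less are left uncalled; both members' barriers are counted from the reactant at its lowest located minimum; one set of geometries, from B3LYP-D3(BJ)/def2-SVP, serves both kinds of energy, and the harmonic frequencies come from there too; the level B3LYP-D3(BJ)/def2-SVP and the gas phase hold for every barrier here; a free energy here means 298.15 K and an ideal gas at 1 atm for every molecule.

The barriers in electronic energy are 35.0 kcal/mol for the chloro member and 35.4 kcal/mol for the cyanomethyl member: the two lie 0.4 kcal/mol apart, too close to call.

In free energy the calculation gives 32.6 kcal/mol for the chloro member and 33.9 kcal/mol for the cyanomethyl member: the chloro member has the lower one, by 1.3 kcal/mol.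

From electronic energy to free energy the chloro member's barrier moves by -2.4 kcal/mol and the cyanomethyl member's by -1.5 kcal/mol: the gap (the cyanomethyl member's barrier less the chloro member's) goes from +0.4 kcal/mol to +1.3 kcal/mol and so moves by 0.9 kcal/mol.

Over 387 counted pairs, made of 306 reactions of this class, a barrier's move has a median size of 2.1 kcal/mol, a gap's move one of 0.5 kcal/mol, and eight of ten gaps move by no more than 1.1 kcal/mol; 267 of the pairs have a gap that is called in electronic energy: in free energy the order is kept in 242 of these, turned round in 1 and too close to call in 24; this pair is among those counted.

If a further pair of this class is in question, take the gap in electronic energy as the estimate of the gap in free energy, usually to within 1.1 kcal/mol; a barrier by itself moves by 2.1 kcal/mol in the median, at least twice as far as a gap (0.5 kcal/mol); what is counted is how the change of the kind of energy carries through a pair, not the error of the harmonic treatment.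

This pair's own move of the gap, 0.9 kcal/mol, lies within the 1.1 kcal/mol of eight in ten; the order of the two is too close to call in electronic energy and called in free energy, with the chloro member the lower.

How often such an estimate holds was counted on some computed cases of the class; for further cases it may hold less often.

B3LYP-D3(BJ)/def2-SVP puts the electronic barriers too low: on the same geometries ωB97M-V/def2-TZVP gives 42.6 kcal/mol for the chloro member and 42.7 kcal/mol for the cyanomethyl member.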